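`CN(C)C(=O)[C@H:5]1[CH2:8][C:3](=O)[N:4]1C`

A dimethylamide group sits on C5 and a methyl group sits on the neighbouring N4 in the reactant of this step: `CN(C)C(=O)[C@H:5]1[CH2:8][C:3](=O)[N:4]1C>>CN(C)C(=O)[CH:5]=[CH2:8].C[N:4]=[C:3]=O`. As drawn, from left to right, this step is a [2+2] cycloreversion of a beta-lactam to an alkene and an isocyanate. The ring of the starting material, `CN(C)C(=O)[C@H:5]1[CH2:8][C:3](=O)[N:4]1C`, has four atoms, in the order C5, C8, C3, N4. C3 is the ring carbonyl carbon and is bonded to N4, which makes this end of the ring an amide. C8 is a plain methylene between C3 and C5, and C5 carries one hydrogen and is the stereocentre of the molecule. Two bonds break: C8-C3 and C5-N4. These two lie opposite each other in the ring, so the four ring atoms part as two pairs, C5 with C8 and N4 with C3. C8-C5 rises to a double bond in `[CH2:8]=[CH:5]C(=O)N(C)C`, where C8 is now a terminal methylene and C5 bears the amide carbonyl on an alkene carbon. N4-C3 rises to a double bond in `C[N:4]=[C:3]=O`, where C3 is the central carbon of the isocyanate, doubly bonded to both N4 and its oxygen. Both barriers are electronic energies in the gas phase, counted from the reactant at its lowest located minimum, on geometries from B3LYP-D3(BJ)/def2-SVP. From B3LYP-D3(BJ)/def2-SVP to B3LYP-D3(BJ)/def2-TZVP this step's barrier goes from 55.6 kcal/mol to 51.2 kcal/mol: by -4.4 kcal/mol. Among the 43 steps of its class computed alike the median move is -4.8 kcal/mol; between -5.3 kcal/mol and -4.2 kcal/mol lie eight of ten: this step lies inside that span. Take the barrier at B3LYP-D3(BJ)/def2-SVP of a next step computed alike and add the median of its class; the barrier at B3LYP-D3(BJ)/def2-TZVP should lie within 0.6 kcal/mol of that: of the steps counted, eight of ten or more bear that out. This step's own barriers, 55.6 kcal/mol at B3LYP-D3(BJ)/def2-SVP and 51.2 kcal/mol at B3LYP-D3(BJ)/def2-TZVP, differ by 4.4 kcal/mol; the class's median added gives a sum of 50.8 kcal/mol, 0.4 kcal/mol away: within the allowance. The 43 steps counted include this step.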